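What happens in the step `CCCCC[S@@H+:2][SiH2-:7]>>CCCCC[S:2][SiH3:7]`, and how high is its barrier?

Si7-H2 has to form and S2-H2 has to break, in the same step, as H2 moves between two atoms that are already bonded to each other. The step drawn here, read from left to right, is a shift of a hydrogen from sulfur to silicon in the Lewis adduct of a silylene with a single thiol molecule, the second half of the insertion into the S-H bond, computed in the gas phase. S2 carries the pentyl chain and, in the reactant as drawn, H2 and a formal positive charge. Si7 carries two other hydrogens and a formal negative charge. In the product as drawn, both formal charges are gone. Two questions are open: how far has each of the two bonds come at the saddle point, and where does the charge go?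

H2 starts on sulfur, with S2-H2 at 1.35 Å at the reactant end of the path. The optimised saddle point has lengths of 1.66 Å for Si7-H2 and 1.62 Å for S2-H2 at the transition state. Charges are IAO charges and bond orders are Wiberg bond orders in the IAO basis, at B3LYP-D3(BJ)/def2-SVP. In these terms the saddle point carries a bond order of 0.53 for Si7-H2 at the transition state beside a bond order of 0.45 for S2-H2. Si7-H2 has covered 57% of the way to its product bond order, and S2-H2 has covered 56% of the way to its product bond order. At the transition state, Si7-H2 and S2-H2 are about equally far along, and the saddle point is central. Si7-S2 is drawn single on both sides; the calculation finds a bond order of 0.80 for Si7-S2 at the transition state.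

Where does the charge go? The reactant has -0.08 e on Si7 at the reactant end of the path and 0.21 e on S2. The saddle point has 0.16 e on Si7 at the transition state and -0.03 e on S2.

How high is the climb to that point, and where does the step end? Unless the sentence names something else, read every energy as free energy (low modes after Grimme, 1 M) at ωB97M-V/def2-TZVP on geometries from B3LYP-D3(BJ)/def2-SVP in the gas phase and every barrier as measured from the reactant at its lowest located minimum. The path runs in one stage. The calculation gives a barrier that comes to 17.5 kcal/mol above the reactant at its lowest located minimum, in free energy (low modes after Grimme, 1 M) at ωB97M-V/def2-TZVP//B3LYP-D3(BJ)/def2-SVP in the gas phase. The step ends at a reaction energy of -43.1 kcal/mol between the reactant and the product, each at its lowest located minimum, in free energy (low modes after Grimme, 1 M) at ωB97M-V/def2-TZVP//B3LYP-D3(BJ)/def2-SVP in the gas phase.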